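The methoxymethyl member: `COC[NH2+:6][BH3-:7].C[N:4]=[CH2:2]>>COC[NH:6][BH2:7].C[NH:4][CH3:2]`. The 4-fluorophenyl member: `Fc1ccc([NH2+:6][BH3-:7])cc1.C[N:4]=[CH2:2]>>Fc1ccc([NH:6][BH2:7])cc1.C[NH:4][CH3:2]`.

The two reactions drawn here belong to one class: read from left to right, each is a transfer of two hydrogens from an amine borane to an imine.

One thing differs between the two: the group on N6. The methoxymethyl member carries a methoxymethyl group there, joined to N6 through its methylene carbon, with the oxygen next along and a methyl at the end. The 4-fluorophenyl member carries a 4-fluorophenyl group there, joined to N6 through a ring carbon, with the fluorine on the ring carbon para to it. Either way the group sits directly on N6, an atom that loses a bond in the reaction. In both amine boranes N6 holds H6 and another hydrogen, is bonded to B7, and is drawn with a positive formal charge; B7 holds H7 and two further hydrogens and is drawn with a negative one. The partner is the same imine in both: a methyl group on N4, and C2 as a methylene end double-bonded to N4. H6-N6 and B7-H7 break; H6-N4 and H7-C2 form. C2-N4 drops to a single bond. The products are dimethylamine, with the former H6 on N4 and H7 making C2 a methyl carbon, and a neutral boron-nitrogen compound, with N6 bearing the changed group and one hydrogen and B7 bearing two hydrogens.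

Two barriers that lie 1.0 kcal/mol or less apart count as too close to call; each structure is the one optimised at B3LYP-D3(BJ)/def2-SVP, whatever the level of its energy; every barrier below is an electronic energy in the gas phase; a barrier means, for both members, the height above the separated molecules. At M06-2X/def2-TZVP, the methoxymethyl member has a barrier of 11.9 kcal/mol and the 4-fluorophenyl member one of 9.0 kcal/mol; between the two lies a gap of 2.9 kcal/mol, the 4-fluorophenyl member being the lower. At ωB97M-V/def2-TZVP one finds a barrier of 13.9 kcal/mol for the methoxymethyl member and of 9.5 kcal/mol for the 4-fluorophenyl member; between the two lies a gap of 4.4 kcal/mol, the 4-fluorophenyl member being the lower. From M06-2X/def2-TZVP to ωB97M-V/def2-TZVP the methoxymethyl member's barrier moves by +2.0 kcal/mol and the 4-fluorophenyl member's by +0.5 kcal/mol; taken as the 4-fluorophenyl member's barrier less the methoxymethyl member's, the gap is -2.9 kcal/mol at M06-2X/def2-TZVP and -4.4 kcal/mol at ωB97M-V/def2-TZVP, a move of 1.5 kcal/mol. Over 148 counted pairs, made of 122 reactions of this class, the median size of a barrier's move is 1.8 kcal/mol, that of a gap's move 0.3 kcal/mol; 0.6 kcal/mol or less holds for eight of ten gaps; counted over the 90 pairs whose gap is called at M06-2X/def2-TZVP: the same order at ωB97M-V/def2-TZVP in 80, the other order in none, too close to call in 10; the count holds this pair too. When a further pair of the class is taken up, the gap at ωB97M-V/def2-TZVP is estimated as the gap at M06-2X/def2-TZVP, plus or minus 0.6 kcal/mol in eight cases of ten; against a gap's 0.3 kcal/mol, a barrier's own median move is 1.8 kcal/mol: twice as much or more; what is counted is how the change of level carries through a pair, not the error of either level. This pair's gap moves by 1.5 kcal/mol, beyond the 0.6 kcal/mol that eight of ten keep; the pair's order holds: the 4-fluorophenyl member has the lower barrier at M06-2X/def2-TZVP and at ωB97M-V/def2-TZVP.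

How often such an estimate holds was counted on some computed cases of the class; for further cases it may hold less often.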